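A: Two bonds have to break in `C[C@@H]1[C@@H]([N+](=O)[O-])[C@@H:9]2[N:1]=[N:5][C@@:2]1(C)[N:7]=[N:4]2>>C[C@@H]1[C@@H]([N+](=O)[O-])[CH:9]=[N:1][N:5]=[C:2]1C.[N:4]#[N:7]`: C2-N7 and N4-C9. The structures show no new link between atoms that start out unbonded.

B: And the other labelled bonds?

A: Four of them change. C2-N5 rises to a double bond, and so does C9-N1. N1-N5 drops to a single bond. N7-N4 is drawn double on the left and triple on the right, in `N#N`.

B: What does the reactant look like around those atoms?

A: In `C[C@@H]1[C@@H]([N+](=O)[O-])[C@H:9]2[N:4]=[N:7][C@:2]1(C)[N:5]=[N:1]2`, C2 and C9 are the bridgeheads. Three bridges of two atoms each join them. N5 and N1 form one, N7 and N4 form another, and two ring carbons form the third.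

B: Which groups stand where?

A: C2 bears a methyl group and is bonded to the ring carbon that carries another methyl group. C9 bears a hydrogen and is bonded to the ring carbon that carries the nitro group. The nitro group holds the only formal charges, and it is drawn the same on both sides.

B: What leaves, and what stays?

A: N7 and N4 leave as one molecule. C2 keeps N5 as a neighbour, and C9 keeps N1. What stays is `CC1=NN=C[C@H]([N+](=O)[O-])[C@H]1C`. The ring of that molecule has six members.

The step drawn here, read from left to right, is a retro-Diels-Alder loss of dinitrogen from the bicyclic adduct of an azine and an alkene.

B: C2 carries a methyl group and C9 a hydrogen, so the two breaking bonds end on different carbons. Do they change together or one after the other? Where on the path does the transition state lie? And how high is it?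

A: We can walk the path and take these in turn. What follows is electronic energy at B3LYP-D3(BJ)/def2-SVP in the gas phase wherever nothing else is named, with each barrier counted from the minimum at the reactant end of the path. Also, by bond order is meant the Wiberg bond order in the IAO basis, by charge the IAO charge.

B: Then start on the way up. What are the lengths and bond orders of C2-N7 and N4-C9 there?

A: 24% into the stretch of the path in which the bonds change, the electronic energy at B3LYP-D3(BJ)/def2-SVP in the gas phase stands at 8.3 kcal/mol above the minimum at the reactant end of the path; C2-N7 is 1.76 Å long (bond order 0.62), N4-C9 is 1.76 Å long (0.64).

B: Next, the saddle point. Where does it stand along that stretch?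

A: The transition state lies at 28% of the stretch of the path in which the bonds change. Judged by how far the bond changes have come, the transition state is central.

B: How high is the climb to it?

A: The climb comes out as a barrier in electronic energy above the minimum at the reactant end of the path at B3LYP-D3(BJ)/def2-SVP in the gas phase that comes to 8.6 kcal/mol. Beside it stands a barrier in electronic energy above the minimum at the reactant end of the path at ωB97M-V/def2-TZVP//B3LYP-D3(BJ)/def2-SVP in the gas phase that comes to 11.5 kcal/mol.

B: Is there any intermediate to look for on the way?

A: The path has a single stage.

B: And the two breaking bonds, do they go one after the other?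

A: Along the path N4-C9 and C2-N7 change together. In the calculation, at the transition state, C2-N7 and N4-C9 are about equally far along.

B: Now go to the other edge of the stretch. What is left of C2-N7 and N4-C9 there?

A: 100% into the stretch of the path in which the bonds change, the electronic energy at B3LYP-D3(BJ)/def2-SVP in the gas phase stands at 21.6 kcal/mol below the minimum at the reactant end of the path; C2-N7 is 2.44 Å long (bond order 0.05), N4-C9 is 2.51 Å long (0.05). The point at 100% of that stretch is not the path's end: its energy stands 15.5 kcal/mol above the minimum at the product end of the path. The step has a -37.1 kcal/mol reaction energy in electronic energy between the minima at the two ends of the path at B3LYP-D3(BJ)/def2-SVP in the gas phase.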